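`CCC[C:5](=[O:3])[N:2](C)[Si:7](C)(C)C>>CCC/[C:5]([O:3][Si:7](C)(C)C)=[N:2]\C`

`C[N:2]([CH:5]=[O:3])[Si:7](C)(C)C>>C/[N:2]=[CH:5]/[O:3][Si:7](C)(C)C`

As drawn, from left to right, either reaction is a 1,3-shift of a silyl group from nitrogen to oxygen.

Both reactions share one reacting unit: an amide nitrogen, N2, that bears a methyl group and a trimethylsilyl group, whose silicon is Si7, and that is joined to the carbonyl carbon C5, itself double-bonded to O3. The propyl member starts from a butanamide and the hydrogen member from a formamide, each substituted in this way on nitrogen. In both, Si7-O3 forms and Si7-N2 breaks, so the silyl group ends on the carbonyl oxygen. In the same step N2-C5 rises to a double bond and C5-O3 drops to a single bond. The methyl group stays on N2. The one group that is changed stands on C5: a propyl group in the propyl member, a hydrogen atom in the hydrogen member. C5 keeps its three neighbours, so this group sits on an atom that neither makes nor breaks a bond as drawn, directly next to N2 and O3, the two atoms that exchange the bond to Si7. Each product is a silyl imidate: C5 carries that group, O3 with the trimethylsilyl group on it, and a double bond to N2, which bears the methyl group.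

At 1.0 kcal/mol or less a gap counts as too close to call; the two barriers have the same kind of zero: the reactant at its lowest located minimum; electronic energy and the gas phase apply to every barrier here; the geometries come from B3LYP-D3(BJ)/def2-SVP for both levels.

At B3LYP-D3(BJ)/def2-SVP the calculation gives 17.8 kcal/mol for the propyl member and 21.4 kcal/mol for the hydrogen member: the two lie 3.6 kcal/mol apart, and the propyl member has the lower barrier.

For the propyl member the barrier at ωB97M-V/def2-TZVP is 15.5 kcal/mol, for the hydrogen member it is 18.8 kcal/mol: the propyl member has the lower barrier, by 3.3 kcal/mol.

From B3LYP-D3(BJ)/def2-SVP to ωB97M-V/def2-TZVP the propyl member's barrier moves by -2.3 kcal/mol and the hydrogen member's by -2.6 kcal/mol: the gap (the hydrogen member's barrier less the propyl member's) goes from +3.6 kcal/mol to +3.3 kcal/mol and so moves by 0.3 kcal/mol.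

With 244 pairs of 171 reactions of this class counted, by size, the median move is 2.1 kcal/mol for a barrier and 0.4 kcal/mol for a gap, and eight gaps of ten move by 0.8 kcal/mol or less; of the 162 pairs whose gap is called at B3LYP-D3(BJ)/def2-SVP, the order at ωB97M-V/def2-TZVP is the same in 134, the reverse in none and too close to call in 28; this pair is one of those counted.

With a further pair of the class in view, the gap at ωB97M-V/def2-TZVP is estimated as the gap at B3LYP-D3(BJ)/def2-SVP, plus or minus 0.8 kcal/mol in eight cases of ten; a barrier by itself moves by 2.1 kcal/mol in the median, at least twice as far as a gap (0.4 kcal/mol); what is counted is what the change of level does to a pair's gap, not the error of either level.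

This pair's own move of the gap, 0.3 kcal/mol, lies within the 0.8 kcal/mol that covers eight cases of ten; the pair's order holds: the propyl member has the lower barrier at B3LYP-D3(BJ)/def2-SVP and at ωB97M-V/def2-TZVP.

How often such an estimate holds was counted on some computed cases of the class; for further cases it may hold less often.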